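Bromine stands on a reacting carbon in each reactant of `Br[C:4]#[N+:6][O-:1].O=C[C:5](Br)=[CH2:9]>>O=C[C@@:5]1(Br)[O:1][N:6]=[C:4](Br)[CH2:9]1`. In the nitrile oxide `[O-:1][N+:6]#[C:4]Br`, the chain runs from bromine through C4 and N6 to O1: C4 carries the bromine atom and is triple-bonded to N6, N6 bears a formal positive charge, and O1 bears a formal negative charge. In `[CH2:9]=[C:5](Br)C=O`, the carbon-carbon double bond C9-C5 has two different ends. C9 is a methylene end with two hydrogens. C5 carries a bromine atom and an aldehyde group, so it has no hydrogen at all. The aldehyde group and both carbon-bromine bonds appear unchanged on the product side.

The product side shows which ends meet. C4 is bonded to the methylene end C9, and O1 is bonded to C5, the carbon with the bromine atom and the aldehyde group; the two new bonds are C4-C9 and O1-C5. Closing them links O1, N6, C4, C9 and C5 into the five-membered ring of `O=C[C@:5]1(Br)[CH2:9][C:4](Br)=[N:6][O:1]1`. The ring holds one oxygen, one nitrogen and three carbons, with N6 double-bonded to C4 and with C9 as a methylene group between C4 and C5. C4-N6, triple as drawn in the reactant, is a double bond in the product, and C9-C5 drops to a single bond. The formal charges on N6 and O1 are absent from the drawn product. C4 has two neighbours in the reactant and three in the product, while C5 has three and then four. C5 now bears four different groups, O1, C9, bromine and the aldehyde group, and the product is drawn with one configuration there. At the saddle point the reacting atoms form a ring of five atoms, and the aldehyde's carbonyl group is s-cis to the reacting C9-C5 double bond.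

Energies are electronic, at B3LYP-D3(BJ)/def2-SVP; the barrier is counted from the complex of the two partners; each number in a solvent rests on single points at the gas-phase geometries and is set against the gas phase; 0.5 kcal/mol or less counts as about the same. The calculated path to this saddle point has a barrier of 8.3 kcal/mol in the gas phase. Acetonitrile raises the barrier by 0.2 kcal/mol in the conductor-like model and lowers it by 0.4 kcal/mol in SMD: both count as about the same as in the gas phase. Toluene raises the barrier by 0.1 kcal/mol in the conductor-like model and lowers it by 0.2 kcal/mol in SMD: both count as about the same as in the gas phase. Acetonitrile and toluene leave the barrier about where the other does, 0.1 kcal/mol apart, both in the conductor-like model. C4 and C9 come from different reactants, as do O1 and C5. Charges are IAO charges. The labelled atoms are O1, N6 and C4 of the nitrile oxide and C5 and C9 of the carbon-carbon double bond, and the bonds that change at them are C4-C9, O1-C5, C4-N6, C9-C5 and O1-N6; the last is drawn single on both sides, but its computed bond order changes. The labelled atoms bear 0.19 e less charge, whatever its sign, at the transition state than at the reactant end of the path. Of every 100 steps computed alike whose labelled atoms bear over 0.10 e less charge, signs aside, at the transition state, acetonitrile in the conductor-like model lowers the barrier in 31, leaves it about the same in 36 and raises it in 33: this step is one of the 36 with about the same barrier; in SMD acetonitrile leaves this step's barrier about the same.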